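The forecaster could see the two structures, the bonds that change, the level and the medium, and it could see no number of the calculation. That is where any of us stands with a new reaction sketched on a pad.

The step drawn here, read from left to right, is a [2+2] cycloaddition of two ketenes to a 4-alkylidene beta-lactone (the diketene type).

Partner A is `[CH2:4]=[C:8]=O`, which bears C4 and C8, and partner B is `[O:1]=[C:5]=CBr`, which bears O1 and C5.

Each ketene is drawn with one carbon-carbon and one carbon-oxygen double bond. In the drawing, C4 is the methylene end of partner A and C8 is its central carbon. C5 is the central carbon of partner B and O1 is its oxygen, and the bromine stands on the carbon next to C5. Two bonds form: C4-C5 and C8-O1. In the same step C4-C8 and C5-O1 each drop to a single bond. The product has a four-membered ring. The carbon-oxygen double bond of partner A stays as the ring carbonyl, and the carbon-carbon double bond of partner B stays as the bromomethylene group outside the ring.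

The forecaster reasoned that C4 would be the nucleophilic end of its ketene. The forecaster argued that C5 would be the most electrophilic site. On that reading C4-C5 should be well along at the transition state, while C8-O1 should only be starting. The forecaster expected the C8-O1 contact to be clearly longer than C4-C5 at that point. With one bond far along and the other barely started, the transition state should sit near the middle of the path. On the energy, the forecaster reasoned that the bromine should ease the climb by polarising its ketene. The forecaster judged that the cost of bending two linear ketenes and of building a four-membered ring should outweigh that help.

Now to the structures themselves. Tracing the carbon-carbon contact, the calculation gives C4-C5 measuring 1.51 Å at the product end of the path and C4-C5 measuring 1.62 Å at the transition state. The forecast of 1.95 Å for C4-C5 came out 0.33 Å too long. The carbon-oxygen contact comes with C8-O1 measuring 1.40 Å at the product end of the path and C8-O1 measuring 2.40 Å at the transition state. The forecast of 2.40 Å for C8-O1 came out exactly right, which counts as a hit.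

Bond orders are Wiberg bond orders in the IAO basis and charges are IAO charges, at B3LYP-D3(BJ)/def2-SVP. How far has each bond come? The two new bonds appear as C4-C5 with a bond order of 0.75 at the transition state and C8-O1 with a bond order of 0.15. The two drawn double bonds that are giving way appear as C4-C8 with a bond order of 1.18 and C5-O1 with a bond order of 1.45. C4-C5 stands at 75% of its change in bond order, and C8-O1 stands at 16% of its change in bond order. The two forming bonds have made 45% of their change in bond order on average. The step has a synchronicity of 0.34 at the transition state.

What about the motion through the saddle point? The optimised structure has a single imaginary frequency of 319i cm-1. Of the stretching of the two forming bonds in the imaginary mode, C8-O1 makes up 86%. The path has a single stage, and along the path C4-C5 changes before C8-O1. On the position of the saddle point along the path, the blind forecast that the transition state would be central holds: the transition state is central.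

Charges are worth a look at the two atoms that carry the most negative charge in this list. The methylene end has C4 with a charge of -0.54 e at the reactant end of the path and then C4 with a charge of -0.33 e at the transition state. The oxygen of partner B has O1 with a charge of -0.26 e at the reactant end of the path and then O1 with a charge of -0.53 e at the transition state.

What do the frontier orbitals of the separate partners look like? Partner A has the HOMO of partner A at -6.7 eV at B3LYP-D3(BJ)/def2-SVP and the LUMO of partner A at -1.1 eV at B3LYP-D3(BJ)/def2-SVP. Partner B has the HOMO of partner B at -6.5 eV at B3LYP-D3(BJ)/def2-SVP and the LUMO of partner B at -2.3 eV at B3LYP-D3(BJ)/def2-SVP. The gap from the HOMO of partner B to the LUMO of partner A at B3LYP-D3(BJ)/def2-SVP, 5.4 eV, is larger than the gap from the HOMO of partner A to the LUMO of partner B at B3LYP-D3(BJ)/def2-SVP, 4.4 eV.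

That leaves the energy. Unless something else is named, an energy here is an electronic energy at PBE0-D3(BJ)/def2-TZVP on geometries from B3LYP-D3(BJ)/def2-SVP in the gas phase, and a barrier is counted from the separated molecules. The whole step comes with a reaction energy in electronic energy between the separate, relaxed molecules of the two sides at PBE0-D3(BJ)/def2-TZVP//B3LYP-D3(BJ)/def2-SVP in the gas phase that comes to -34.8 kcal/mol.

What does it cost to bend the two partners into their shapes at the saddle point? The electronic distortion energy of partner A at B3LYP-D3(BJ)/def2-SVP in the gas phase, 12.5 kcal/mol, is smaller than that of partner B, 29.2 kcal/mol. The 12.5 kcal/mol of electronic energy to distort partner A, the 29.2 kcal/mol of electronic energy to distort partner B and the electronic interaction energy of -26.4 kcal/mol between them add up to the barrier of 15.3 kcal/mol in electronic energy above the separated molecules at B3LYP-D3(BJ)/def2-SVP in the gas phase.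

The final energy to report is a barrier of 11.6 kcal/mol in electronic energy above the separated molecules at PBE0-D3(BJ)/def2-TZVP//B3LYP-D3(BJ)/def2-SVP in the gas phase. The blind forecast of 27.0 kcal/mol for the barrier in electronic energy above the separated molecules at PBE0-D3(BJ)/def2-TZVP//B3LYP-D3(BJ)/def2-SVP in the gas phase came out 15.4 kcal/mol too high.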